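Which bonds change in the step `C=C[C:1]([CH:8]=[CH2:5])=[O:4].C[C:3]1=[CH:7]C1>>C=C[C:1]1=[CH:8][CH2:5][C@@H:7]2C[C@:3]2(C)[O:4]1`, and how high is its barrier? In the ketone `C=C[C:1](=[O:4])[CH:8]=[CH2:5]`, the carbonyl carbon C1 is double-bonded to O4 and carries two vinyl groups: one is the reacting unit of C8, with one hydrogen, and its methylene end C5, and the other is a substituent on C1. In the cyclopropene `C[C:3]1=[CH:7]C1`, the ring double bond joins C3, which carries a methyl group, to C7, which carries one hydrogen; the third ring atom is a methylene group bonded to both. As drawn, from left to right, this step is a hetero-Diels-Alder reaction of a heterodiene with an alkene. The heterodiene is the chain O4, C1, C8, C5, and the alkene is the pair C3 and C7. Two bonds form: C5-C7 and O4-C3. C1-O4 drops to a single bond, C5-C8 drops to a single bond, C7-C3 drops to a single bond, and C8-C1 rises to a double bond. New in the product `C=C[C:1]1=[CH:8][CH2:5][C@@H:7]2C[C@:3]2(C)[O:4]1` is a six-membered ring of O4, C1, C8, C5, C7 and C3, fused to the three-membered ring, with C3 now bearing O4 beside its methyl group and C7 bearing C5 beside its hydrogen. The two barriers told here count from the separated molecules; in this class two molecules meet at the saddle point; all at B3LYP-D3(BJ)/def2-SVP in the gas phase, the geometries and harmonic frequencies too. This step's numbers are for its exo transition state, which lies above the endo one. To the electronic barrier is added the change in zero-point energy, the energy that a molecule's vibrations keep even at absolute zero. This step has an electronic barrier of 7.5 kcal/mol; with zero-point energy it stands at 8.9 kcal/mol: a correction of +1.4 kcal/mol. Four in five of 153 counted steps of the class show a correction from +1.4 kcal/mol to +2.0 kcal/mol, median +1.7 kcal/mol; this step's correction lies at the lower end of that range. An estimate for a further step of the class: its electronic barrier and 1.7 kcal/mol on top, give or take 0.3 kcal/mol; at least four counted steps in five bear that out. 7.5 kcal/mol plus 1.7 kcal/mol makes 9.2 kcal/mol; computed: 8.9 kcal/mol; the gap, 0.3 kcal/mol, lies inside the margin.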